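I take nothing on trust, and the drawings come before any claim. `OC[C@H:4]1CC[O:10][CH2:9]1>>OC[CH2:4]CC[O+:10]=[CH-:9]` is the first reaction and `Cc1[n:5][cH:12][c:8]([OH:3])[nH:6]1>>CC1=[N:5][C@@H:12]([OH:3])[C-:8]=[NH+:6]1` is the second reaction. Which of the two has the higher barrier, the hydrogen shift that opens a cyclic ether or the hydroxyl shift on an imidazole ring, and how much lies between them in electronic energy and in free energy?

The first reaction, checked atom by atom. The reactant is a saturated ring of five atoms, four carbons and one oxygen, with a hydroxymethyl group on one carbon. The carbon that bears the hydroxymethyl group is C4, a stereocentre with one hydrogen of its own. Its ring neighbour C9 is a methylene group, and H9 is one of its two hydrogens. C9 is bonded on its other side to the ring oxygen O10. Two bonds break and one forms. C4-C9 breaks, and with it the ring is gone. C9-H9 breaks. C4-H9 forms. O10-C9, drawn single in the reactant and double in the product, rises to a double bond. The hydrogen leaves one carbon and lands on the very neighbour from which that carbon is cut loose. The product `OC[CH2:4]CC[O+:10]=[CH-:9]` is an open chain. Read from one end, it has the hydroxyl group, four methylene carbons of which C4 is now one, then O10, then C9. C9 keeps a single hydrogen and is drawn with a negative formal charge, and O10 beside it carries a positive one. C4 carries two hydrogens, and its stereocentre is gone. At the saddle point C4, C9 and H9 form a ring of three; O10 stands outside it.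

The second reaction gets the same check. The reactant is again a ring of five atoms, three carbons and two nitrogens, drawn unsaturated throughout: an imidazole. A methyl group stands on the carbon between the two nitrogens. C8 bears the hydroxyl group, whose oxygen is O3, and is bonded to N6, the nitrogen with a hydrogen. C12 bears one hydrogen and is bonded to C8 and to N5, the nitrogen with none. C8-O3 breaks and C12-O3 forms: one bond of each sort, and the whole hydroxyl group moves to the neighbouring carbon, its own hydrogen still on O3. The ring stays closed. In the product `CC1=[N:5][C@@H:12]([OH:3])[C-:8]=[NH+:6]1` C12 has four single bonds, to its hydrogen, to O3, to N5 and to C8, and is a new stereocentre. C8 is left with its two ring bonds alone, is drawn with a negative formal charge and a double bond to N6, and N6 carries the positive charge. The other double bond of the drawing joins N5 to the methyl-bearing carbon. At the saddle point O3, C8 and C12 form a ring of three, with N5 and N6 outside it.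

Side by side, the likenesses can be read straight off. Each reactant is a five-membered ring with a heteroatom or two and a hydroxyl group. In each a group walks from one carbon to the carbon next to it. Each product shows a carbon with a negative formal charge double-bonded to a positively charged heteroatom. The unlikenesses can be read off too. One ring is saturated, the other unsaturated. One ring opens, the other stays closed. The charged heteroatom is oxygen here and nitrogen there. What walks is a bare hydrogen in one case and an oxygen with its hydrogen in the other. Counted off the drawings, the ether alcohol has nine bonds from carbon to hydrogen and one from oxygen to hydrogen; the imidazole has four from carbon, one from nitrogen and one from oxygen.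

On the count of molecules and on the part of hydrogen, in the first reaction a hydrogen is among the atoms whose bonds form or break, in the second reaction none is; both start from one molecule and end as one.

All barriers here stand at ωB97M-V/def2-TZVP on geometries from B3LYP-D3(BJ)/def2-SVP in the gas phase; each barrier is counted from the minimum at the reactant end of the path. A frequency calculation at B3LYP-D3(BJ)/def2-SVP gives the zero-point and thermal terms; the temperature is 298.15 K. From electronic energy to free energy, the first reaction's barrier in kcal/mol reads 84.2 (electronic energy), 79.9 (zero-point energy added), 79.9 (enthalpy), 80.3 (free energy, harmonic, 1 atm), 80.0 (free energy, low modes after Grimme, 1 M). The barrier of the second reaction, kind by kind, in kcal/mol: 82.5 (electronic energy), 80.7 (with zero-point energy), 80.4 (enthalpy), 80.7 (free energy, harmonic, 1 atm), 80.9 (free energy, low modes after Grimme, 1 M). Moving the standard state from 1 atm to 1 M leaves both free-energy barriers as they are: in each reaction one species goes in and one saddle point comes out. What is left of the last step once the standard state is set aside, about -0.4 in the first reaction and about +0.2 kcal/mol in the second, is the low modes' treatment after Grimme.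

For the ring-opening hydrogen shift and the hydroxyl shift, adding zero-point energy moves the first reaction's barrier by -4.3 and the second reaction's by -1.8 kcal/mol: the first reaction's step is the lower by 2.5 kcal/mol. Going by the bonds to hydrogen counted above, above 2,500 cm-1 the first reaction has ten modes in the reactant and nine at the saddle point, the second six and six; in both the first count equals the number of bonds to hydrogen atoms. C9-H9 breaks and C4-H9 forms in the same step that opens the ether ring. Of the two zero-point steps the modes above 2,500 cm-1 give -4.4 in the first reaction and -0.1 kcal/mol in the second, 4.3 kcal/mol apart, the lower in the first reaction; all other modes together give +0.1 in the first and -1.7 kcal/mol in the second. Hydrogen shift against hydroxyl shift: the zero-point step is the lower where a hydrogen is among the atoms whose bonds form or break, as in 79 of 100 pairs of this kind. The modes above 2,500 cm-1 are the stretches of the bonds to hydrogen; in the first reaction the hydrogen whose bond breaks has no such stretch at the saddle point, and that stretch's zero-point energy comes off the barrier. Next, the carbon-to-carbon hydrogen shift set beside its own kin: -4.3 kcal/mol is the first reaction's zero-point step; the 830 reactions from one molecule, where a hydrogen goes from carbon to carbon, have a median of -3.7, with the first tenth at -5.2 and the last at -2.7 kcal/mol: it lies between the two tenths. The hydroxyl shift has kin too: the second reaction's zero-point step, -1.8 kcal/mol, lies between the first and the last tenth of the 665 reactions from one molecule with no hydrogen among the atoms whose bonds form or break, whose changing bonds close a ring of three: median -1.8, first and last tenth -2.6 and -1.0 kcal/mol. Ether opening against hydroxyl shift, then: the first reaction's barrier is the higher by 1.7 kcal/mol in electronic energy; in free energy (low modes after Grimme, 1 M) no more than 1.0 kcal/mol lies between the two.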